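Each reacting atom of this pair can be placed from the drawing alone. In the azimine `CC(=O)[N-:3]/[N+:6](C)=[N:9]/C`, the terminal nitrogen N3 carries an acetyl group and the formal negative charge, the central nitrogen N6 carries a methyl group and the formal positive charge, and the other terminal nitrogen N9 carries a second methyl group and is drawn double-bonded to N6. In the alkene `C/[CH:8]=[CH:4]/OC(F)(F)F`, C8 bears a methyl group and C4 bears the oxygen of a trifluoromethoxy group, and each of these two carbons also holds one hydrogen. The two ends of the azimine differ in their substituents, as do the two ends of the alkene.

The step under discussion connects the two partners as follows: `CC(=O)[N-:3]/[N+:6](C)=[N:9]/C.C/[CH:8]=[CH:4]/OC(F)(F)F>>CC(=O)[N:3]1[N:6](C)[N:9](C)[C@H:8](C)[C@H:4]1OC(F)(F)F`. The step drawn here, read from left to right, is a 1,3-dipolar cycloaddition of an azimine to an alkene. Two bonds form, N9-C8 and N3-C4. N9-N6 drops to a single bond, and C8-C4 drops to a single bond. In the product as drawn, N3, N6, N9, C8 and C4 make up a ring of five atoms, with the acetyl group still on N3 and the trifluoromethoxy group still on C4. At the transition state the reacting atoms form a ring of five atoms, and its shape is exo. Endo and exo go by the alkene's methyl group here, and not by its ether group. The drawing leaves open how high the barrier is, where the transition state lies along the path, and whether the two new bonds change together or one after the other.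

In what comes next, barriers are counted from the complex of the two partners; unless something else is named they are given in electronic energy, in the gas phase, at B3LYP-D3(BJ)/def2-SVP. Bond orders are Wiberg bond orders in the IAO basis and charges are IAO charges. The pairs to watch on the way are N9 with C8 and N3 with C4: 26% into the stretch of the path in which the bonds change, the electronic energy at B3LYP-D3(BJ)/def2-SVP in the gas phase stands at 10.2 kcal/mol above the complex of the two partners; N9-C8 is 2.34 Å long (bond order 0.18), N3-C4 is 2.35 Å long (0.16).

How high is the barrier of this step? The calculation gives a barrier of 12.2 kcal/mol in electronic energy above the complex of the two partners at B3LYP-D3(BJ)/def2-SVP in the gas phase. Beside it stands a barrier of 16.7 kcal/mol in electronic energy above the complex of the two partners at ωB97M-V/def2-TZVP//B3LYP-D3(BJ)/def2-SVP in the gas phase.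

Where does the transition state lie? The transition state lies at 43% of the stretch of the path in which the bonds change. Judged by how far the bond changes have come, the transition state is early, and the path has a single stage.

How do the two new bonds compare at that point? N9-C8 and N3-C4 are about equally far along at the transition state.

Do N9-C8 and N3-C4 change together or one after the other? Along the path N9-C8 and N3-C4 change together. N9-C8 is half changed at 53% of the stretch of the path in which the bonds change, and N3-C4 is half changed at 57% of that stretch.

The same pairs of atoms come up once more, N9 with C8 and N3 with C4: 51% into the stretch of the path in which the bonds change, the electronic energy at B3LYP-D3(BJ)/def2-SVP in the gas phase stands at 11.6 kcal/mol above the complex of the two partners; N9-C8 is 2.07 Å long (bond order 0.46), N3-C4 is 2.07 Å long (0.41). The point at 51% of that stretch is not the path's end: its energy stands 48.2 kcal/mol above the minimum at the product end of the path. For the step as a whole the calculation finds a -36.6 kcal/mol reaction energy in electronic energy between the minima at the two ends of the path at B3LYP-D3(BJ)/def2-SVP in the gas phase.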